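`C1CC1[N+:9](=[CH2:4])[O-:5].C[C:1]#[C:2]C1OCCO1`

I need two new bonds, C4-C2 and O5-C1, to get from one side to the other of `C1CC1[N+:9](=[CH2:4])[O-:5].C[C:1]#[C:2]C1OCCO1>>C[C:1]1=[C:2](C2OCCO2)[CH2:4][N:9](C2CC2)[O:5]1`. As drawn, from left to right, this step is a 1,3-dipolar cycloaddition of a nitrone to an alkyne.

I read the atoms one by one. C4 is the methylene carbon of the nitrone, drawn double to N9. N9 bears the formal positive charge, and O5 on it bears the formal negative charge. N9 also carries a three-membered carbon ring. In the alkyne, C1 carries a methyl group and C2 carries a five-membered ring with two oxygens. So the methylene carbon C4 joins the ring-bearing carbon C2, and the oxygen O5 joins the methyl-bearing carbon C1. C4-N9 drops to a single bond. C2-C1 is drawn triple on the left and double on the right.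

At the saddle point the reacting atoms form a ring of five atoms: C1, C2, C4, N9 and O5. That saddle point and the minima on both sides were optimised at B3LYP-D3(BJ)/def2-SVP. Every other level here is a single point on those geometries.

Now my questions. How high is the barrier at the geometry's own level? What is the reaction energy there? What do the other levels give for these two numbers?

Energies are given in electronic energy at B3LYP-D3(BJ)/def2-SVP in the gas phase and a barrier is counted from the complex of the two partners, unless something else is named. I start at the geometry's own level. The calculation finds a barrier that comes to 14.7 kcal/mol above the complex of the two partners, in electronic energy at B3LYP-D3(BJ)/def2-SVP in the gas phase. For the step as a whole I note a reaction energy of -43.5 kcal/mol between the minima at the two ends of the path, in electronic energy at B3LYP-D3(BJ)/def2-SVP in the gas phase.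

Next I change the basis set alone and keep the geometries. That brings me to B3LYP-D3(BJ)/6-31G(d). Here I get a barrier that comes to 14.2 kcal/mol above the complex of the two partners, in electronic energy at B3LYP-D3(BJ)/6-31G(d)//B3LYP-D3(BJ)/def2-SVP in the gas phase. The step carries a reaction energy of -45.0 kcal/mol between the minima at the two ends of the path, in electronic energy at B3LYP-D3(BJ)/6-31G(d)//B3LYP-D3(BJ)/def2-SVP in the gas phase. I write down the shift. Set against B3LYP-D3(BJ)/def2-SVP, B3LYP-D3(BJ)/6-31G(d)//B3LYP-D3(BJ)/def2-SVP moves the barrier, counted from the complex of the two partners, by 0.5 kcal/mol: the two values count as about the same; both barriers are in electronic energy in the gas phase.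

What do another functional and another basis set give on these geometries? I take M06-2X/6-311+G(d,p). This single point yields a barrier that comes to 18.8 kcal/mol above the complex of the two partners, in electronic energy at M06-2X/6-311+G(d,p)//B3LYP-D3(BJ)/def2-SVP in the gas phase. For the step I note a reaction energy of -43.5 kcal/mol between the minima at the two ends of the path, in electronic energy at M06-2X/6-311+G(d,p)//B3LYP-D3(BJ)/def2-SVP in the gas phase. One shift remains to write down. Set against B3LYP-D3(BJ)/def2-SVP, M06-2X/6-311+G(d,p)//B3LYP-D3(BJ)/def2-SVP raises the barrier, counted from the complex of the two partners, by 4.1 kcal/mol; both barriers are in electronic energy in the gas phase.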